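First thought on the structures: the forecaster reasoned that this is a splitting of dihydrogen over a carbonyl oxygen and a saturated carbon, tied to a carbon shift in the same act. The forecaster argued that nothing helps such a step, since there is no catalyst and no polar driving group. Splitting dihydrogen on a neutral organic molecule should be very demanding on its own, and the forecaster thought that the carbon-carbon migration from a quaternary centre would add to the cost. The product was thought to be not strongly stabilised, so the forecaster expected that the transition state would get back next to nothing of the cost. A very high barrier was therefore expected.

On geometry, the forecaster pictured the migrating carbon about equally distant from its old and its new partner, so the forming carbon-carbon contact should be clearly stretched. The forecaster judged the hydrogen transfer to oxygen to be the smaller and more mobile motion, and it reasoned that this bond would be further advanced than the carbon shift. With bond breaking dominating and the heavy-atom motion incomplete, the forecaster concluded that the transition state would be central.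

Now my own reading of the drawings, for later. The reactants are `C=[C:6](C)[C:8](C)(C)[C:7](O)=[O:9]` and `[H][H]`; the product is `C=[C:6](C)[C:7](O)([OH:9])[CH:8](C)C`. In the reactant C8 is the quaternary carbon: it carries two methyl groups, the acid carbon C7 and the alkene carbon C6. In the product C7 sits between C6 and C8, and it bears two hydroxyl groups. Three bonds are new: C7-C6 forms, C8-Ha forms, O9-Hb forms. Two go: Hb-Ha breaks and C8-C6 breaks. The carbonyl bond C7-O9 drops to a single bond. The reacting atoms make a ring of six at the saddle point.

What does the saddle point look like? The calculation gives 2.00 Å for C8-Ha and 1.67 Å for O9-Hb and 1.64 Å for C7-C6 and 0.82 Å for Hb-Ha and 2.32 Å for C8-C6 at the transition state. A note on terms before the bond orders: by bond order is meant the Wiberg bond order in the IAO basis, by charge the IAO charge, at B3LYP-D3(BJ)/def2-SVP on the data set's geometries. For the carbon skeleton the calculation gives C7-C6 with a bond order of 0.75 at the transition state and C8-C6 with a bond order of 0.17. On their shares of change: C7-C6 stands at 78% of its change in bond order, and C8-C6 stands at 82% of its change in bond order. The dihydrogen part comes next, where the calculation gives Hb-Ha with a bond order of 0.75. On the two new bonds to hydrogen: C8-Ha stands at 16% of its change in bond order, and O9-Hb stands at 20% of its change in bond order. Carbon shift set beside hydrogen transfer: at the transition state, C7-C6 is further along than O9-Hb. The forecaster's guess that O9-Hb would be further advanced than the carbon shift does not hold. Over all five bonds, the several forming and breaking bonds have made 44% of their change in bond order on average at the transition state. For the carbonyl the calculation gives C7-O9 with a bond order of 1.26, and the charges there come out as -0.61 e on O9 and 0.41 e on C7.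

Energies now, with the convention noted once: unless something else is named, an energy here is an electronic energy at B3LYP-D3/TZVP in the gas phase, and a barrier is counted from the separate reactants, each as the data set optimised it on its own. The RGD1 data set reports no path followed from this saddle point at a DFT level; it assigned the saddle point to this reaction with a trained classifier; the energies, at B3LYP-D3/TZVP, are the set's own, and the bond orders and charges are ours, at B3LYP-D3(BJ)/def2-SVP on the set's geometries. The calculation gives an 80.0 kcal/mol barrier in electronic energy at B3LYP-D3/TZVP in the gas phase (above the separate reactants, each as the data set optimised it on its own). For the two sides it gives a -9.4 kcal/mol reaction energy in electronic energy at B3LYP-D3/TZVP in the gas phase (between the molecules of the two sides, each as the data set optimised it on its own). For the way back it gives a reverse barrier in electronic energy at B3LYP-D3/TZVP in the gas phase (above the product as the data set optimised it on its own) that comes to 89.3 kcal/mol.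

Item by item. On the barrier: the blind forecast of 80.0 kcal/mol for the barrier in electronic energy at B3LYP-D3/TZVP in the gas phase (above the separate reactants, each as the data set optimised it on its own) is exactly the calculated value and counts as a hit. On the character of the saddle point: the blind forecast that the transition state would be central holds: the transition state is central. On the bond from oxygen to hydrogen: the blind forecast of 1.30 Å for O9-Hb at the transition state is 0.37 Å shorter than the calculated value. On the new carbon-carbon bond: the forecast of 2.10 Å for C7-C6 is 0.46 Å longer than the calculated value.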